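Question: for the cycloaddition `CO[C:5]1=[CH:3][CH:9]=[CH:4]C1.O=C/[CH:7]=[CH:8]/Cl>>CO[C@@:5]12C[C@@H:4]([CH:9]=[CH:3]1)[C@@H:8](Cl)[C@@H:7]2C=O`, how high is the barrier at the level of the geometry, and what do the other levels give on the same structures?

Start with the groups on the reacting atoms. In the diene `CO[C:5]1=[CH:3][CH:9]=[CH:4]C1`, a ring of five atoms as drawn, C5 carries the methoxy group and is joined to the ring's methylene carbon; C4, the other end of the diene, carries a hydrogen and is joined to that same methylene carbon. C3 and C9 lie between the two ends. In the alkene `O=C/[CH:7]=[CH:8]/Cl`, C7 bears the aldehyde group and C8 bears the chlorine.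

The product `CO[C@@:5]12C[C@@H:4]([CH:9]=[CH:3]1)[C@@H:8](Cl)[C@@H:7]2C=O` tells which bonds must change. C5-C7 forms, which places the methoxy-bearing carbon next to the aldehyde-bearing carbon. C4-C8 forms, which places the chlorine-bearing carbon next to the other bridgehead. C5-C3 drops to a single bond. C9-C4 drops to a single bond. C7-C8 drops to a single bond. C3-C9 rises to a double bond. At the saddle point the reacting atoms form a ring of six atoms, the diene is s-cis, and the approach is exo.

The saddle point and the minima on both sides were optimised at B3LYP-D3(BJ)/def2-SVP in the gas phase; every other level is a single point on those structures. Two things are open. How high is the barrier at the geometry's own level? How does each other level shift it?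

A convention comes before any energy: unless something else is named, an energy here is an electronic energy at B3LYP-D3(BJ)/def2-SVP in the gas phase, and a barrier is counted from the separated molecules. For the climb, the calculation finds a barrier of 4.0 kcal/mol in electronic energy above the separated molecules at B3LYP-D3(BJ)/def2-SVP in the gas phase. The product side comes with a reaction energy of -24.5 kcal/mol in electronic energy between the separate, relaxed molecules of the two sides at B3LYP-D3(BJ)/def2-SVP in the gas phase.

Take next the level of the same functional name with the other basis set. It yields a barrier of 3.2 kcal/mol in electronic energy above the separated molecules at B3LYP-D3(BJ)/6-31G(d)//B3LYP-D3(BJ)/def2-SVP in the gas phase. As for the shift, in electronic energy in the gas phase, the change from B3LYP-D3(BJ)/def2-SVP to B3LYP-D3(BJ)/6-31G(d)//B3LYP-D3(BJ)/def2-SVP moves the barrier, counted from the separated molecules, by 0.8 kcal/mol, which counts as about the same. The energy of reaction is then a reaction energy of -25.6 kcal/mol in electronic energy between the separate, relaxed molecules of the two sides at B3LYP-D3(BJ)/6-31G(d)//B3LYP-D3(BJ)/def2-SVP in the gas phase.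

The third level returns a barrier of 9.4 kcal/mol in electronic energy above the separated molecules at M06-2X/6-311+G(d,p)//B3LYP-D3(BJ)/def2-SVP in the gas phase. Against the geometry's own level, in electronic energy in the gas phase, the change from B3LYP-D3(BJ)/def2-SVP to M06-2X/6-311+G(d,p)//B3LYP-D3(BJ)/def2-SVP raises the barrier, counted from the separated molecules, by 5.4 kcal/mol. Its companion number is a reaction energy of -28.4 kcal/mol in electronic energy between the separate, relaxed molecules of the two sides at M06-2X/6-311+G(d,p)//B3LYP-D3(BJ)/def2-SVP in the gas phase.

The fourth level has a barrier of 10.7 kcal/mol in electronic energy above the separated molecules at ωB97X-D/6-311+G(d,p)//B3LYP-D3(BJ)/def2-SVP in the gas phase, and with it a reaction energy of -27.9 kcal/mol in electronic energy between the separate, relaxed molecules of the two sides at ωB97X-D/6-311+G(d,p)//B3LYP-D3(BJ)/def2-SVP in the gas phase. In electronic energy in the gas phase, the change from B3LYP-D3(BJ)/def2-SVP to ωB97X-D/6-311+G(d,p)//B3LYP-D3(BJ)/def2-SVP raises the barrier, counted from the separated molecules, by 6.8 kcal/mol.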